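A trifluoromethyl group sits on the reacting carbon of one molecule, and a four-membered ring carries the carbonyl group of the other: `FC(F)(F)[C:2]#[N+:8][S-:4].C1C[C:3](=[O:7])C1>>FC(F)(F)[C:2]1=[N:8][S:4][C:3]2(CCC2)[O:7]1`.

The step drawn here, read from left to right, is a 1,3-dipolar cycloaddition of a nitrile sulfide to a carbonyl group.

What are the two molecules? In the first, C2 bears the trifluoromethyl group and is drawn triply bonded to N8. N8 carries a formal positive charge, and S4, bound to N8 alone, carries a formal negative charge. The second is cyclobutanone: C3 is the carbonyl carbon, doubly bonded to O7 and joined to two methylene groups of the four-membered ring.

Which bonds change? Two bonds form: C2-O7 and S4-C3. O7-C3 drops to a single bond. C2-N8 is drawn triple on the left and double on the right.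

What does the product look like? It holds a five-membered ring of two carbons, one nitrogen, one sulfur and one oxygen, and it carries no formal charges. C3 now bears S4 and O7 and is the one atom shared by this new ring and the four-membered ring.

The level is B3LYP-D3(BJ)/def2-SVP throughout, and the kind of energy is electronic; no structure was relaxed in a solvent model: each such model acts on the gas-phase geometries as they are; barriers are heights above the separated molecules. In the gas phase this step's barrier is 4.7 kcal/mol; in a conductor-like polarizable continuum model of acetonitrile it is 7.4 kcal/mol: a change of +2.7 kcal/mol. Across the 49 steps counted in this class, the median shift of the barrier is +3.8 kcal/mol; eight of ten lie between +2.1 kcal/mol and +5.4 kcal/mol; this step is one of the counted; it lies within that span. Should a further step of the class come up, add 3.8 kcal/mol to its barrier in the gas phase to estimate the one in the conductor-like model of acetonitrile; the margin on that is 1.7 kcal/mol, the span's greatest distance from the median; the margin speaks of the shift alone and leaves open whether the continuum model is right. Carried out on this step, the rule gives 4.7 kcal/mol plus 3.8 kcal/mol, that is 8.5 kcal/mol, and the calculation in the conductor-like model of acetonitrile has 7.4 kcal/mol, and that leaves 1.1 kcal/mol, inside the margin; without the 3.8 kcal/mol of the rule the gap is 2.7 kcal/mol.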